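Read from the drawing, each group on or next to a reacting atom can be named from the reaction as written: `CC[C:6]#[N+:9][N-:5]C.COC[C:8]#[N:4]>>CC[c:6]1[n:9][n:5](C)[c:8](COC)[n:4]1`. As drawn, from left to right, this step is a 1,3-dipolar cycloaddition of a nitrile imine to a nitrile.

The nitrile imine `CC[C:6]#[N+:9][N-:5]C` offers a chain of three atoms, C6, N9 and N5. C6 bears an ethyl group, attached through its methylene carbon, and is tied to N9 by a triple bond as drawn. N9 stands in the middle of the chain, carries the formal positive charge and bears no group beyond its two neighbours. N5 carries the formal negative charge and bears a methyl group. The nitrile `COC[C:8]#[N:4]` offers two atoms, C8 and N4, joined by a triple bond as drawn. C8 bears a methoxymethyl group: a methylene carbon stands next to C8, and the ether oxygen is attached to that methylene carbon and to a methyl group. N4 is the open end of the nitrile and bears no group.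

Two new bonds link the two molecules. C6-N4 forms between the carbon with the ethyl group and the nitrile nitrogen. N5-C8 forms between the nitrogen with the methyl group and the nitrile carbon with the methoxymethyl group. Both ends of the chain C6, N9, N5 take part, and so do both atoms of the nitrile group. No bond is drawn as breaking: every connection of the reactants is still present in the product `CC[c:6]1[n:4][c:8](COC)[n:5](C)[n:9]1`. That product contains a five-membered ring of three nitrogen atoms and two carbon atoms, running C6, N9, N5, C8, N4 and back to C6. C6-N9 and N4-C8, drawn as triple bonds in the reactants, are drawn as bonds of this ring in the product, which carries no formal charges. The ethyl group stays on C6, the methyl group on N5 and the methoxymethyl group on C8. In the ring, C6 stands between N9 and N4, C8 stands between N5 and N4, and N4 stands between the two carbon atoms.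

A bond's progress is the share made of its change in Wiberg bond order from end to end of the path; the energies, electronic, in the gas phase, at B3LYP-D3(BJ)/def2-SVP, count from the complex of the two partners. 9.8 kcal/mol up to the saddle point, -78.8 kcal/mol from end to end of the path. At the saddle point C6-N4 measures 2.19 Å (bond order 0.23) and N5-C8 measures 2.24 Å (bond order 0.23). At the saddle point the two forming bonds have come 18% of their way on the mean; its class, 63 steps computed alike, has a median of 17%, with eight of ten from 16% to 18%: this step lies at the upper edge of that span, within a point of its end. Up to a reaction energy of -79.2 kcal/mol, their median, these steps make up the more downhill half, with saddle points at a median of 17%; the other half at 17%: within a point of each other: in this class the two halves do not part; this step is of the less downhill half. Its class beside two others computed alike, in the order of their median reaction energies; each gives that median and the median of how far the bonds have come at the saddle points: this step's own class, 63 steps: -79.2 kcal/mol, 17%; 97 steps of the kind a [2,3]-sigmatropic rearrangement of an allylic sulfoxide or selenoxide (the Mislow-Evans type): -10.3 kcal/mol, 45%; 46 steps of the kind a five-centre loss of nitrous acid from a nitroalkane: +17.8 kcal/mol, 61%. Eight of ten or more of the steps of this step's class keep within one point of its median; allow for as much on a next step of the class. At the more reliable ωB97M-V/def2-TZVP the median reaction energy for the [2,3]-sigmatropic rearrangement of an allylic sulfoxide or selenoxide would be about -1 kcal/mol in place of -10.3 kcal/mol. In solution an allylic sulfoxide is as a rule more stable than its sulfenate, so that rearrangement usually runs slightly uphill.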